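Student: How would I work out what kind of transition state this addition has, and how high its barrier is?

Let me set the problem properly. The reaction is `[NH:2]=[CH2:8].N#C[CH:4]=O>>N#C[C:4](=O)[NH:2][CH3:8]`. Asked for are the barrier and the position of the transition state, whether early, central or late. The convention for the answer: unless something else is named, an energy here is an electronic energy at B3LYP-D3/TZVP in the gas phase, and a barrier is counted from the separate reactants, each as the data set optimised it on its own. The RGD1 data set gives the energies, at B3LYP-D3/TZVP; ours, on the set's geometries, are the bond orders and charges, at B3LYP-D3(BJ)/def2-SVP; the set assigned the saddle point to this reaction with a trained classifier, and it reports no path followed from it at a DFT level.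

Now the solution, beginning with the drawn structures. One reactant is `[CH2:8]=[NH:2]`, a carbon-nitrogen double bond between N2 and C8. The other is `N#C[CH:4]=O`, in which C4 carries a carbonyl oxygen, a cyano group and the hydrogen H4. In the product `[CH3:8][NH:2][C:4](=O)C#N`, C4 is bonded to N2, and the former H4 sits on C8, which has become a methyl carbon. Three bonds are therefore made or unmade: N2-C4 forms, C8-H4 forms, and C4-H4 breaks. The bond C8-N2 drops to a single bond. The four reacting atoms, N2, C4, H4 and C8, make a ring of four atoms at the saddle point.

What would one guess from this alone? A forecaster who saw only the structures reasoned that a four-centre transfer is orbitally awkward, so the barrier should be high to begin with. The forecaster argued that the cyano group makes C4 a better target for the nitrogen lone pair, and it reasoned that this should bring the barrier down. The forecaster pictured a polarised transition state in which nitrogen attack runs ahead of the hydrogen transfer. It therefore expected N2-C4 to be fairly short there, and it expected C4-H4 to be stretched but not yet broken.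

Take the geometry of the saddle point next. The calculation gives 1.55 Å for C8-H4 and 1.76 Å for N2-C4 and 1.29 Å for C4-H4 at the transition state. On the new bond to nitrogen: the forecast of 1.70 Å for N2-C4 is 0.06 Å shorter than the calculated value and counts as a hit. On the bond that hydrogen gives up: the forecast of 1.38 Å for C4-H4 is 0.09 Å longer than the calculated value and counts as a hit.

Distances tell only part of it, and bond orders say how far each bond has changed. A word on what they mean here: bond orders are Wiberg bond orders in the IAO basis and charges are IAO charges, at B3LYP-D3(BJ)/def2-SVP on the data set's geometries. On the two forming bonds, the bond order of N2-C4 at the transition state, 0.56, is larger than that of C8-H4, 0.28. As shares of the whole change, N2-C4 has made 45% of its change in bond order at the transition state, and C8-H4 has made 30% of its change in bond order. For the breaking bond, C4-H4 has made 41% of its change in bond order. The calculation finds that N2-C4 is further along than C8-H4 at the transition state. For the three bonds as a group, on average the three forming and breaking bonds stand at 39% of their change in bond order at the transition state, and the transition state is early. The imine bond shows a bond order of 1.28 for C8-N2 at the transition state.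

Now the energies. For the forward climb the calculation gives a 53.4 kcal/mol barrier in electronic energy at B3LYP-D3/TZVP in the gas phase (above the separate reactants, each as the data set optimised it on its own). On the height of the barrier: the blind forecast of 34.0 kcal/mol for the barrier in electronic energy at B3LYP-D3/TZVP in the gas phase (above the separate reactants, each as the data set optimised it on its own) lies 19.4 kcal/mol under the calculated value. Between the two sides the calculation gives a -43.9 kcal/mol reaction energy in electronic energy at B3LYP-D3/TZVP in the gas phase (between the molecules of the two sides, each as the data set optimised it on its own). For the way back it gives a 97.3 kcal/mol reverse barrier in electronic energy at B3LYP-D3/TZVP in the gas phase (above the product as the data set optimised it on its own).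

Answer: a barrier of 53.4 kcal/mol in electronic energy at B3LYP-D3/TZVP in the gas phase (above the separate reactants, each as the data set optimised it on its own); an early transition state.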